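Student: In `C[N-:4][N+:9]#[C:6]c1cccc(F)c1.c1csc([CH:8]=[O:1])c1>>C[N:4]1[N:9]=[C:6](c2cccc(F)c2)[O:1][C@@H:8]1c1cccs1`, what happens as the two molecules meet, and how high is the climb?

Tutor: Let us begin with the frontier orbitals, and for that the two molecules need their names: partner A is `C[N-:4][N+:9]#[C:6]c1cccc(F)c1`, which bears N4, C6 and N9, and partner B is `[O:1]=[CH:8]c1cccs1`, which bears O1 and C8. The calculation places the HOMO of partner A at -6.0 eV at B3LYP-D3(BJ)/def2-SVP and the LUMO of partner A at -1.6 eV at B3LYP-D3(BJ)/def2-SVP. The second molecule has the HOMO of partner B at -7.1 eV at B3LYP-D3(BJ)/def2-SVP and the LUMO of partner B at -2.1 eV at B3LYP-D3(BJ)/def2-SVP. Which filled orbital lies closer to the empty orbital of the other molecule? The gap from the HOMO of partner B to the LUMO of partner A at B3LYP-D3(BJ)/def2-SVP, 5.4 eV, is larger than the gap from the HOMO of partner A to the LUMO of partner B at B3LYP-D3(BJ)/def2-SVP, 3.9 eV. Keep that comparison in mind while we read the structures.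

In partner A, a methyl group sits on N4, which carries the formal negative charge. N4 is joined to N9, which carries the formal positive charge, and N9 is triply bonded to C6. C6 bears a phenyl ring with a fluorine substituent. In partner B, C8 is doubly bonded to O1 and bears one hydrogen and a thiophene ring. On the product side, N4, N9, C6, O1 and C8 make up a five-membered ring. Two bonds form: C6-O1 and N4-C8. O1-C8 drops to a single bond, and C6-N9, drawn triple on the left, is drawn double on the right.

The step drawn here, read from left to right, is a 1,3-dipolar cycloaddition of a nitrile imine to a carbonyl group.

Does the path stop at an intermediate on its way? The path runs in one stage. Its saddle point, with a single imaginary frequency of 300i cm-1, has C6-O1 at 2.10 Å and N4-C8 at 2.16 Å at the transition state. The finished bonds have C6-O1 measuring 1.37 Å at the product end of the path and N4-C8 measuring 1.46 Å.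

How far has each new bond come at the saddle point, and how much of the old bonding remains? Charges are IAO charges and bond orders are Wiberg bond orders in the IAO basis, at B3LYP-D3(BJ)/def2-SVP. The saddle point has a C6-O1 bond order of 0.24 at the transition state and an N4-C8 bond order of 0.31. C6-O1 has made 23% of its change in bond order, and N4-C8 has made 31% of its change in bond order. Among the drawn multiple bonds, the same structure has a C6-N9 bond order of 2.08 and an O1-C8 bond order of 1.54. Where does that place the structure between the two ends of the path? The two forming bonds have made 27% of their change in bond order on average, and the transition state is early.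

Now back to the orbitals: which partner actually gives electrons on the way to the saddle point? Partner A has given up 0.18 e of charge at the transition state, and partner B has taken up 0.18 e of charge at the transition state.

That leaves your second question, the height of the climb. Unless something else is named, barriers are counted from the separated molecules and given in electronic energy with zero-point energy, in the gas phase, at ωB97M-V/def2-TZVP//B3LYP-D3(BJ)/def2-SVP. The calculation gives a 5.1 kcal/mol barrier above the separated molecules, in electronic energy with zero-point energy at ωB97M-V/def2-TZVP//B3LYP-D3(BJ)/def2-SVP in the gas phase. What does a surrounding medium do to that height? Going from the gas phase to the SMD (solvation model based on density) continuum model of acetonitrile at B3LYP-D3(BJ)/def2-SVP, in electronic energy, raises the barrier, counted from the separated molecules, by 3.3 kcal/mol. And where does the step end? It ends with a reaction energy of -53.9 kcal/mol between the separate, relaxed molecules of the two sides, in electronic energy with zero-point energy at ωB97M-V/def2-TZVP//B3LYP-D3(BJ)/def2-SVP in the gas phase.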